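In what ways can these two molecules join, and which way has the smallest barrier?

Start with the bonds, and read them off the labelled partners: the diene `CO/[CH:1]=[CH:7]/[CH:2]=[CH:5]/C` and the dienophile `O=C1OC[CH:6]=[CH:9]1`. Two new bonds have to form, one from C1, the carbon with the methoxy group, and one from C5, the carbon with the methyl group. Each of them goes to a carbon of the dienophile's double bond, C6 or C9. C9 stands next to the carbonyl carbon, and C6 stands next to the ring's methylene group. C7 and C2 are the diene's inner carbons, and they take no new bond to the dienophile. In the drawing, C7-C1, C5-C2 and C6-C9 each drops to a single bond, and C2-C7 rises to a double bond.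

The fork lies in the pairing of the atoms. One pairing forms C5-C6 and C1-C9, and path 3 goes that way: `CO/[CH:1]=[CH:7]/[CH:2]=[CH:5]/C.O=C1OC[CH:6]=[CH:9]1>>CO[C@@H:1]1[CH:7]=[CH:2][C@H:5](C)[C@@H:6]2COC(=O)[C@H:9]12`. Path 4 forms those two bonds as well and ends at `CO[C@@H:1]1[CH:7]=[CH:2][C@H:5](C)[C@H:6]2COC(=O)[C@H:9]21`. The other pairing forms C5-C9 and C1-C6: path 2 ends at `CO[C@@H:1]1[CH:7]=[CH:2][C@H:5](C)[C@H:9]2C(=O)OC[C@H:6]21`, and path 1 ends at `CO[C@@H:1]1[CH:7]=[CH:2][C@H:5](C)[C@@H:9]2C(=O)OC[C@@H:6]21`. Within each pairing, one path goes by the name endo and the other by the name exo. Path 3 and path 1 are endo: the rest of the dienophile's ring, the ring that holds C6 and C9, points towards C2 and C7. Path 2 and path 4 are exo: that ring points away from C2 and C7.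

Three questions are open. How far have the new bonds come at each transition state? Which of the four paths has the smallest barrier? Are the two bonds of a path equally far along?

Go to the transition states, where the reacting atoms form a ring of six atoms in each of the four paths. One convention comes first: the bond orders are of Wiberg's kind, in the IAO basis, at B3LYP-D3(BJ)/def2-SVP. Path 3, endo, comes with C5-C6 at 2.02 Å and C1-C9 at 2.44 Å at the transition state of path 3, and on average the two forming bonds stand at 37% of their change in bond order. In path 2, exo, the optimised structure has C5-C9 at 2.25 Å and C1-C6 at 2.15 Å at the transition state of path 2, and on average the two forming bonds stand at 38% of their change in bond order. Path 1, endo, shows C5-C9 at 2.28 Å and C1-C6 at 2.18 Å at the transition state of path 1, and on average the two forming bonds stand at 36% of their change in bond order. Path 4, exo, has C5-C6 at 2.05 Å and C1-C9 at 2.46 Å at the transition state of path 4, and on average the two forming bonds stand at 37% of their change in bond order.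

Now the energies: unless the sentence names something else, read every energy as electronic energy at ωB97M-V/def2-TZVP on geometries from B3LYP-D3(BJ)/def2-SVP in the gas phase and every barrier as measured from the separated molecules. For the four paths the calculation has, in rising order of the barrier in electronic energy above the separated molecules at ωB97M-V/def2-TZVP//B3LYP-D3(BJ)/def2-SVP in the gas phase: path 3, 17.5 kcal/mol; path 4, 19.3 kcal/mol, and path 1, 19.8 kcal/mol, and path 2, 19.9 kcal/mol, about the same. Path 3 and path 4 form the same two bonds, and the barrier in electronic energy above the separated molecules at ωB97M-V/def2-TZVP//B3LYP-D3(BJ)/def2-SVP in the gas phase of path 4 lies 1.8 kcal/mol above that of path 3. Path 3 is favoured over path 4, of the paths computed.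

What sets the transition states apart? Take the evenness of the two new bonds first: in rising order of the synchronicity at the transition state: path 3, 0.66, and path 4, 0.68, about the same; path 1, 0.92, and path 2, 0.93, about the same. Within the pairing of path 3 and path 4, C5-C6 is further along than C1-C9 at the transition state of path 3, and at the transition state of path 4, C5-C6 is further along than C1-C9. And where do the saddle points stand along their paths? The transition state is early in all four paths.

There remain the products of the four paths: in rising order of the reaction energy in electronic energy between the separate, relaxed molecules of the two sides at ωB97M-V/def2-TZVP//B3LYP-D3(BJ)/def2-SVP in the gas phase: path 2, -38.4 kcal/mol, and path 4, -38.0 kcal/mol, about the same; path 3, -35.9 kcal/mol, and path 1, -35.4 kcal/mol, about the same.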